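Read from the drawn structures, the step `FC(F)(F)[C:6]([O:4][C@H:2](C1CC1)[CH:5]=[CH2:1])=[NH:9]>>FC(F)(F)[C:6](=[O:4])[NH:9][CH2:1]/[CH:5]=[CH:2]/C1CC1` has a cyclopropyl ring on C2 and a trifluoromethyl group on C6. The step drawn here, read from left to right, is a [3,3]-sigmatropic rearrangement of an allylic imidate to an amide (the Overman type).

The reactant `[CH2:1]=[CH:5][C@H:2]([O:4][C:6](=[NH:9])C(F)(F)F)C1CC1` holds a chain of six reacting atoms, in the order C1, C5, C2, O4, C6, N9. C1 is a terminal methylene carbon, doubly bonded to C5, which bears one hydrogen. C2 carries a hydrogen, the cyclopropyl ring, O4 and C5, and it is the one stereocentre of the reactant as drawn. O4 links C2 to C6. C6 bears no hydrogen: its neighbours are O4, the trifluoromethyl group and N9, to which it is doubly bonded, and N9 carries one hydrogen. The two ends of the chain, C1 and N9, are unbonded in the reactant.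

Between these two ends, N9-C1 forms, and at the middle of the chain O4-C2 breaks. On the heteroatom side, C6-O4 rises to a double bond and N9-C6 drops to a single bond. On the carbon side, C2-C5 rises to a double bond and C5-C1 drops to a single bond. At the saddle point the six reacting atoms form a ring in a chair shape. Neither the cyclopropyl ring nor the trifluoromethyl group takes part in a bond change as drawn: each stays on its carbon.

In the product `[O:4]=[C:6]([NH:9][CH2:1]/[CH:5]=[CH:2]/C1CC1)C(F)(F)F`, C6 is the carbonyl carbon of an amide, N9 bears its hydrogen and the methylene carbon C1, and the new double bond between C5 and C2 is drawn trans, with C2 no longer a stereocentre.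

On geometries from B3LYP-D3(BJ)/def2-SVP throughout: electronic energies in the gas phase, with barriers from the reactant at its lowest located minimum. The barrier of this step: 30.5 kcal/mol at B3LYP/def2-SVP; 28.4 kcal/mol at B3LYP-D3(BJ)/def2-SVP; the move, -2.1 kcal/mol. Of its class 85 steps are computed alike: for them that move has a median of -3.4 kcal/mol, and eight of ten lie between -5.6 kcal/mol and -2.1 kcal/mol: this step lies at the upper edge of that span. Add the class's median to a barrier at B3LYP/def2-SVP: in eight of ten or more of these steps the sum lay within 2.2 kcal/mol of the barrier at B3LYP-D3(BJ)/def2-SVP; on a next step of the class allow for as much. For this step the sum is 27.1 kcal/mol and the barrier at B3LYP-D3(BJ)/def2-SVP 28.4 kcal/mol: 1.3 kcal/mol apart, within the allowance.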